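What could the forecaster see, and what not? It saw the drawn structures and the list of bonds that change, and it saw no number of the calculation. The reaction is `C(F)(CO[C@](C[C@@]1(C(=O)O)O[C@H]2C[C@@H](C[C@H]2C1)n1c2c(nc1)c(ncn2)O)([NH+:6]1CCCC1)[O-:8])(F)F.c1[c:4](=[O:3])[nH:10]ccc1>>FC(F)(CO[C@]([N:6]1CCCC1)([OH:8])C[C@]1(C(=O)O)C[C@@H]2C[C@H](C[C@@H]2O1)n1c2c(c(O)ncn2)nc1)F.[n:10]1cccc[c:4]1[OH:3]`.

The change drawn is a proton relay through 2-pyridone that turns a zwitterionic tetrahedral adduct into the neutral form.

The substrate carries a positive charge on N6, which bears H6, and a negative charge on O8, and N6 and O8 sit on one carbon. The pyridone bears H10 on N10 and has O3 doubly bonded to C4. Across the arrow, O8-H10 and H6-O3 form, and N6-H6 and N10-H10 break. In the products O8 bears the former H10, N6 has lost its charge, and O3 bears the former H6. What has to be known? How high the barrier is, and how long the bonds to the two hydrogens are at the transition state.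

The forecaster reasoned that charge separation across neighbouring atoms was very costly here. It expected neutralising the substrate to be strongly downhill. The forecaster thought the barrier should reflect just the cost of compressing the ring and moving the protons. It expected H10 to reach O8 sooner than H6 reached O3. The forecaster judged that N10-H10 should be well stretched at the transition state. H6 should be in flight there, with its forming bond to O3 close to a shared position.

What kind of calculation supplies the numbers that answer this?

Coordinates and energies are those of a neural network potential, OrbMol v2.

Counting starts at the minimum on the reactant side, with gas-phase electronic energy, if nothing else is said; at the start of the path the molecules form one complex.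

How high, then, is the barrier? The calculation arrives at a barrier that comes to 5.3 kcal/mol. The blind forecast of 3.0 kcal/mol for the barrier lies 2.3 kcal/mol under the calculated value. The barrier is that of one starting conformer.

What can be said of the bonds at the transition state? The bond orders are Wiberg values, by GFN2-xTB. The forming O8-H10 bond stands at an O8-H10 bond order of 0.51 at the transition state, beside an N6-H6 bond order of 0.65. On the pyridone's side the figures are an N10-H10 bond order of 0.35 and an H6-O3 bond order of 0.24. The ring's carbonyl link shows an O3-C4 bond order of 1.37.

And the distances? For the substrate's N-H bond, the reactant has N6-H6 measuring 1.05 Å at the start of the path, and the saddle point has N6-H6 measuring 1.12 Å at the transition state. For the new bond at O8, the saddle point has O8-H10 measuring 1.15 Å at the saddle point, and the product has O8-H10 of length 1.00 Å at the end of the path.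

What length does the pyridone's own bond to H10 have? The optimised reactant has N10-H10 measuring 1.05 Å in the path's first minimum, and the saddle point has N10-H10 measuring 1.36 Å at the saddle. The forecast of 1.35 Å for N10-H10 is 0.01 Å shorter than the calculated value.

And the bond that H6 makes to O3? The product has H6-O3 of length 1.01 Å at the end of the path, and the saddle point has H6-O3 of length 1.42 Å at the transition state. The forecast of 1.30 Å for H6-O3 is 0.12 Å shorter than the calculated value. The potential imitates ωB97M-V/def2-TZVPD. A shift fitted to DFT on similar steps lowered the energy of the saddle point by three tenths of a kcal/mol.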